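The groups on the reacting atoms can be read off the reaction as drawn: `OC[C@H](c1cc(C2CC2)nc(-c2ccccn2)n1)[OH:1].CC(C)[C:2](=O)[n+:5]1ccc(N2CCCC2)cc1.CC(=O)[O-:8]>>CC(C)[C:2](=O)[O:1][C@H](CO)c1cc(C2CC2)nc(-c2ccccn2)n1.CC(=O)[OH:8].c1c[n:5]ccc1N1CCCC1`. In the substrate, O1 is a hydroxyl oxygen bearing H1, and it sits on a stereogenic carbon that also carries a hydroxymethyl group and a pyrimidine ring. That ring bears a cyclopropyl group and a pyridine ring. In the isobutyryl pyrrolidinopyridinium, the carbonyl carbon C2 carries an isopropyl group and is bonded to N5, the formally positive nitrogen of a pyridine ring. A pyrrolidine ring is joined through its nitrogen to the ring carbon opposite N5. The acetate has its formal negative charge on O8. The drawn products show that O1-C2 forms and H1-O8 forms, while C2-N5 breaks and O1-H1 breaks. In kind, the step is an acyl transfer from an acyl pyridinium ion to an alcohol, with a carboxylate taking the proton.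

From the structures, the forecaster expected a tight ion pair in the reactants. It reasoned that the attraction between acetate and the cation would raise the barrier. Against that, the acyl pyridinium ion should be a very strong electrophile, and acetate should be a very strong base in the gas phase. The alcohol oxygen would become alkoxide-like as it approached C2. The forecaster argued that the less nucleophilic carbinol center and the isobutyryl group would keep the barrier from being negligible. For C2-N5, the forecaster expected a moderate stretch. It reasoned that the pyridine would be an excellent leaving group whose expulsion would come behind formation of the oxygen-carbon bond. The forecaster pictured H1 in flight and partly transferred. It reasoned that acetate would pull H1 strongly, while O1 would keep some hold on it until bonded substantially to C2.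

How long are the reacting bonds at the transition state? The saddle point shows lengths of 2.02 Å for O1-C2 and 1.20 Å for H1-O8 and 1.54 Å for C2-N5 and 1.22 Å for O1-H1. On the reactant side stand C2-N5 at 1.48 Å at the path's reactant end and O1-H1 at 1.00 Å in the path's first minimum. In the product stand O1-C2 at 1.37 Å at the end of the path and H1-O8 at 0.98 Å at the end of the path. For C2-N5, the blind forecast of 1.65 Å for C2-N5 in the transition structure proved 0.11 Å too long. The guess of 1.25 Å for O1-H1 ended up 0.03 Å too long.

Wiberg bond orders were computed with GFN2-xTB. Around H1 the saddle point has a bond order of 0.44 for H1-O8 at the saddle point and a bond order of 0.38 for O1-H1. Around C2 it has a bond order of 0.29 for O1-C2 and a bond order of 0.82 for C2-N5.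

How high is the step? The neural network potential OrbMol v2 provided both energies and geometries. The potential was trained to match ωB97M-V/def2-TZVPD. A small network taught on like steps at the potential's target DFT level adjusted the electronic energies and left the geometries unchanged. The scale is gas-phase electronic energy, from the minimum at the start of the path; in that minimum the molecules form one complex. The calculation arrives at a barrier that comes to 11.5 kcal/mol. The blind guess of 10.0 kcal/mol for the barrier lay 1.5 kcal/mol too low. For the step as a whole the calculation returns an energy change of -12.3 kcal/mol between the minima at either end, the products lying together as one complex. The barrier starts from a single arrangement and conformer of the partners, and a lower one may exist. Zero-point energy is left out of the electronic energies, while a hydrogen moves in this step. The path ends with the pyridine off the carbon, and a shallow adduct in between cannot be ruled out at the reference level.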